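The two reactions differ in one group, and that group sits directly on a reacting atom. The methyl member is drawn as `N#Cc1cccc([C:3]#[N+:8][O-:1])c1.C[C:2]#[CH:9]>>C[c:2]1[c:3](-c2cccc(C#N)c2)[n:8][o:1][cH:9]1`. The nitrile oxide `N#Cc1cccc([C:3]#[N+:8][O-:1])c1` brings C3, N8 and O1, and C3 bears a benzene ring with a cyano group at its meta position. The alkyne `C[C:2]#[CH:9]` brings C2 and C9. C9 bears a hydrogen, and C2 bears the methyl group. Two bonds form, C3-C2 and O1-C9, and the product `C[c:2]1[cH:9][o:1][n:8][c:3]1-c1cccc(C#N)c1` has a ring of five atoms. The second member carries the methoxymethyl group on C2 instead, in the alkyne `COC[C:2]#[CH:9]`. The one change therefore sits on an atom that gains a bond, and its ether oxygen stands one methylene away from C2. In the product, the group on C2 stands next to the aryl group on C3.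

The forecaster reasoned that the alkyne's filled orbital and the empty orbital of the nitrile oxide would control the reaction. It expected a methyl group to raise that filled orbital and strengthen the interaction. The forecaster expected the ether oxygen to pull density out of the triple bond and weaken that interaction. The forecaster also expected the longer methoxymethyl group to pay a penalty near the aryl-bearing carbon as C3-C2 formed. The forecaster concluded that the methyl member would have the lower barrier and that neither effect would be large.

The setting, unless another is named: electronic energy, ωB97M-V/def2-TZVP//B3LYP-D3(BJ)/def2-SVP, the gas phase, with a barrier measured from the separated molecules. The blind forecast that the methyl member would have the lower barrier does not hold: the barrier in electronic energy above the separated molecules at ωB97M-V/def2-TZVP//B3LYP-D3(BJ)/def2-SVP in the gas phase for the methoxymethyl member, 13.5 kcal/mol, is lower than that for the methyl member, 16.7 kcal/mol. As for the size of the gap, the blind forecast of 1.2 kcal/mol for the gap by which the methyl member would lie below the other, both barriers taken in electronic energy above the separated molecules at ωB97M-V/def2-TZVP//B3LYP-D3(BJ)/def2-SVP in the gas phase, came out 4.4 kcal/mol too large. Between the two members, the barrier in electronic energy above the separated molecules at ωB97M-V/def2-TZVP//B3LYP-D3(BJ)/def2-SVP in the gas phase of the methoxymethyl member lies 3.2 kcal/mol below that of the methyl member.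

By bond order is meant the Wiberg bond order in the IAO basis, at B3LYP-D3(BJ)/def2-SVP. At the transition states, the question goes to C3-C2, at the atom that carries the group, and then to O1-C9, at the terminal carbon. The two members are about the same in the C3-C2 distance, the O1-C9 distance, the mean share of their change in bond order that the two forming bonds have made and the synchronicity, all at the transition state. For the balance between the two new bonds, at the transition state of the methyl member, C3-C2 and O1-C9 are about equally far along, and at the transition state of the methoxymethyl member, C3-C2 and O1-C9 are about equally far along. Along the path, the transition state is early in both members.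

The step ends in `Cc1conc1-c1cccc(C#N)c1` and `COCc1conc1-c1cccc(C#N)c1`. The reaction energy in electronic energy between the separate, relaxed molecules of the two sides at ωB97M-V/def2-TZVP//B3LYP-D3(BJ)/def2-SVP in the gas phase for the methoxymethyl member, -86.9 kcal/mol, is lower than that for the methyl member, -83.0 kcal/mol. Last comes the level used for the geometries, where the barrier in electronic energy above the separated molecules at B3LYP-D3(BJ)/def2-SVP in the gas phase for the methoxymethyl member, 9.1 kcal/mol, is lower than that for the methyl member, 12.9 kcal/mol.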